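How far does the barrier of this ring closure depend on the level of theory?

Start with the bonds in `FC(F)(F)[C:9](=[CH2:1])[CH-:2][N+:4]#[C:3]C1CCC1>>FC(F)(F)[C:9]1=[CH:2][N:4]=[C:3](C2CCC2)[CH2:1]1`: C3-C1 forms, and the drawing has no bond that breaks. C1 is the methylene end of the vinyl unit, and C3 is the carbon of the triple bond to N4, the one that carries the cyclobutyl ring. Joining these two ends closes a five-membered ring of C1, C9, C2, N4 and C3, with the trifluoromethyl group on C9. The drawn bonds around that ring change as well: C9-C1 drops to a single bond, C2-C9 rises to a double bond, and C3-N4 stands as a double bond in the product. The negative charge on C2 and the positive charge on N4 are gone from the drawn product, which is neutral. The step drawn here, read from left to right, is a 1,5-electrocyclisation of a C-vinyl nitrile ylide.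

Now to your question. The saddle point and the minima on both sides were optimised at one level, B3LYP-D3(BJ)/def2-SVP in gas phase, and each of the four other levels is a single point on those geometries. What does each of them do to the barrier? How high is the barrier at each? And what becomes of the reaction energy? The level is B3LYP-D3(BJ)/def2-SVP in the gas phase, the energies are given in electronic energy and a barrier is counted from the reactant at its lowest located minimum, unless something else is named.

Take the shifts one level at a time. With B3LYP-D3(BJ)/def2-SVP as the reference, B3LYP/6-31G(d)//B3LYP-D3(BJ)/def2-SVP moves the barrier, counted from the reactant at its lowest located minimum, by no more than 0.7 kcal/mol, in electronic energy in the gas phase: the two values count as about the same. Next in line, with B3LYP-D3(BJ)/def2-SVP as the reference, B3LYP-D3(BJ)/6-31G(d)//B3LYP-D3(BJ)/def2-SVP moves the barrier, counted from the reactant at its lowest located minimum, by no more than 0.9 kcal/mol, in electronic energy in the gas phase: the two values count as about the same. The third single point brings a new name and a new basis set: with B3LYP-D3(BJ)/def2-SVP as the reference, PBE0-D3(BJ)/def2-TZVP//B3LYP-D3(BJ)/def2-SVP gives a barrier, counted from the reactant at its lowest located minimum, that is 3.5 kcal/mol lower, in electronic energy in the gas phase. For the fourth single point, with B3LYP-D3(BJ)/def2-SVP as the reference, ωB97X-D/6-311+G(d,p)//B3LYP-D3(BJ)/def2-SVP gives a barrier, counted from the reactant at its lowest located minimum, that is 3.2 kcal/mol lower, in electronic energy in the gas phase.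

Now the barriers themselves, in the same order behind the geometry's own level. On the geometries optimised at B3LYP-D3(BJ)/def2-SVP, the saddle point's and those of the minima on both sides, the barrier in electronic energy above the reactant at its lowest located minimum in the gas phase comes to 14.7 kcal/mol at B3LYP-D3(BJ)/def2-SVP, 14.0 kcal/mol at B3LYP/6-31G(d), 13.8 kcal/mol at B3LYP-D3(BJ)/6-31G(d), 11.2 kcal/mol at PBE0-D3(BJ)/def2-TZVP and 11.5 kcal/mol at ωB97X-D/6-311+G(d,p).

The reaction energy comes in that order too. The calculation gives a reaction energy of -40.6 kcal/mol between the reactant and the product, each at its lowest located minimum, in electronic energy at B3LYP-D3(BJ)/def2-SVP in the gas phase. Next stand a reaction energy of -42.4 kcal/mol between the reactant and the product, each at its lowest located minimum, in electronic energy at B3LYP/6-31G(d)//B3LYP-D3(BJ)/def2-SVP in the gas phase and a reaction energy of -42.4 kcal/mol between the reactant and the product, each at its lowest located minimum, in electronic energy at B3LYP-D3(BJ)/6-31G(d)//B3LYP-D3(BJ)/def2-SVP in the gas phase. The two remaining single points give a reaction energy of -48.4 kcal/mol between the reactant and the product, each at its lowest located minimum, in electronic energy at PBE0-D3(BJ)/def2-TZVP//B3LYP-D3(BJ)/def2-SVP in the gas phase and a reaction energy of -50.8 kcal/mol between the reactant and the product, each at its lowest located minimum, in electronic energy at ωB97X-D/6-311+G(d,p)//B3LYP-D3(BJ)/def2-SVP in the gas phase.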